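The ring of atoms in which the bonds change belongs to the saddle point of this step: `CC([CH:7]=[O:3])[CH:2](O)[OH:1]>>CC([CH2:7][OH:3])[C:2](O)=[O:1]`. In this step, as in every member of its class, a carbon-hydrogen bond forms, a hydrogen-oxygen bond forms, a carbon-hydrogen bond breaks, a hydrogen-oxygen bond breaks, a carbon-oxygen single bond becomes a double bond and a carbon-oxygen double bond becomes a single bond; the members are steps that start from one molecule, all from two public data sets and recomputed here. The sorting looks at the changing bonds and at which of them share an atom, at nothing beyond in the molecule; the members hold up to 10 non-hydrogen atoms.

Which molecule enters the step? The reactant is a three-carbon chain with a methyl group on its middle carbon, which also bears one hydrogen. One end of the chain, C7, is an aldehyde carbon: it bears one hydrogen and a double bond to O3. The other end, C2, bears H2 and two hydroxyl groups, one of them the O1-H1 group. C2 and C7 share no bond; the middle carbon stands between them.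

Which atoms make up the ring? At the saddle point the six reacting atoms are C7, O3, H1, O1, C2 and H2, and H2 closes the ring to C7.

Which bonds change? C2-H2 breaks and C7-H2 forms, so H2 is bonded to a carbon at each end of the step. O1-H1 breaks and O3-H1 forms, so H1 is bonded to an oxygen at each end of the step. C2-O1 rises to a double bond, and C7-O3 drops to a single bond.

What is new in the product? C2 is now the carbon of a carboxylic acid group, with O1 as its double-bonded oxygen. C7 is a methylene carbon bearing the former H2, and O3 is a hydroxyl oxygen bearing the former H1.

One level throughout, B3LYP-D3(BJ)/def2-SVP, gas phase, geometries and harmonic frequencies included; in this class one molecule passes through the saddle point; each barrier is taken from the minimum at the reactant end of the path. No vibration is ever at rest; what all of them keep at absolute zero is the zero-point energy, and its change enters the barrier. With zero-point energy the barrier of this step reads 43.5 kcal/mol, in electronic energy 47.4 kcal/mol: they differ by the correction, -3.9 kcal/mol. 76 steps of the class are counted: their median correction is -4.2 kcal/mol, and four of five run from -5.1 kcal/mol to -3.3 kcal/mol; this step's correction lies inside that range. To estimate a further step of this class, take 4.2 kcal/mol off its electronic barrier and expect to be within 0.9 kcal/mol, as for at least four in five counted steps. Here: 47.4 kcal/mol less 4.2 kcal/mol leaves 43.2 kcal/mol, against 43.5 kcal/mol computed: 0.3 kcal/mol apart, inside the margin.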